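The ring of atoms in which the bonds change is the place to start in `[CH:3]#[N+:4][NH-:5].c1coc([C:2]#[CH:7])n1>>c1coc(-[c:2]2[cH:3][n:4][nH:5][cH:7]2)n1`: at the saddle point the reacting atoms C3, N4, N5, C7 and C2 form a ring of five. As drawn, from left to right, this step is a 1,3-dipolar cycloaddition of a nitrile imine to an alkyne. Look at the drawing. On the left, C3 carries a hydrogen and is triple-bonded to N4, which has a formal plus charge; N4 is joined to N5, which has a formal minus charge and a hydrogen of its own. In the other reactant, C2 and C7 are the two alkyne carbons: C2 stands on the ring that holds oxygen and nitrogen, and C7 is the end carbon with its hydrogen. Two bonds form, C3-C2 and N5-C7, and they close the new ring of the product.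

How high is the pass between the two sides, and how much does that number shift from level to level on the same structures? The saddle point and the minima on both sides were optimised at B3LYP-D3(BJ)/def2-SVP in the gas phase, and each other level here is a single point on those structures. What follows is electronic energy at B3LYP-D3(BJ)/def2-SVP in the gas phase wherever nothing else is named, with each barrier counted from the separated molecules. On that footing the step has a barrier in electronic energy above the separated molecules at B3LYP-D3(BJ)/def2-SVP in the gas phase that comes to 2.4 kcal/mol. For the whole step the calculation finds a reaction energy of -115.3 kcal/mol in electronic energy between the separate, relaxed molecules of the two sides at B3LYP-D3(BJ)/def2-SVP in the gas phase.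

Keep the method and change the basis set. The whole step now comes out with a reaction energy of -115.8 kcal/mol in electronic energy between the separate, relaxed molecules of the two sides at B3LYP-D3(BJ)/6-31G(d)//B3LYP-D3(BJ)/def2-SVP in the gas phase. In electronic energy in the gas phase, the change from B3LYP-D3(BJ)/def2-SVP to B3LYP-D3(BJ)/6-31G(d)//B3LYP-D3(BJ)/def2-SVP moves the barrier, counted from the separated molecules, by 0.8 kcal/mol, which counts as about the same. The pass itself stands at a barrier in electronic energy above the separated molecules at B3LYP-D3(BJ)/6-31G(d)//B3LYP-D3(BJ)/def2-SVP in the gas phase that comes to 1.6 kcal/mol. The two partners can also sit together as a complex, and from there the calculation has a barrier in electronic energy above the complex of the two partners at B3LYP-D3(BJ)/6-31G(d)//B3LYP-D3(BJ)/def2-SVP in the gas phase that comes to 9.8 kcal/mol. One caution: in a basis of this size each partner borrows the other's basis functions once the two are close, which lowers the complex and the transition state by a few kcal/mol against the separated molecules (basis-set superposition).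

Now change the method, and take two basis sets in turn. The first of these levels has a barrier in electronic energy above the separated molecules at M06-2X/6-311+G(d,p)//B3LYP-D3(BJ)/def2-SVP in the gas phase that comes to 3.9 kcal/mol. Its figure for the whole step is a reaction energy of -116.2 kcal/mol in electronic energy between the separate, relaxed molecules of the two sides at M06-2X/6-311+G(d,p)//B3LYP-D3(BJ)/def2-SVP in the gas phase. In electronic energy in the gas phase, the change from B3LYP-D3(BJ)/def2-SVP to M06-2X/6-311+G(d,p)//B3LYP-D3(BJ)/def2-SVP raises the barrier, counted from the separated molecules, by 1.5 kcal/mol. What does the second basis set give? The pass comes out as a barrier in electronic energy above the separated molecules at M06-2X/def2-TZVP//B3LYP-D3(BJ)/def2-SVP in the gas phase that comes to 5.7 kcal/mol. The whole step stands at a reaction energy of -114.0 kcal/mol in electronic energy between the separate, relaxed molecules of the two sides at M06-2X/def2-TZVP//B3LYP-D3(BJ)/def2-SVP in the gas phase. In electronic energy in the gas phase, the change from B3LYP-D3(BJ)/def2-SVP to M06-2X/def2-TZVP//B3LYP-D3(BJ)/def2-SVP raises the barrier, counted from the separated molecules, by 3.3 kcal/mol.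

Two further levels remain. One of them has a barrier in electronic energy above the separated molecules at ωB97X-D/6-311+G(d,p)//B3LYP-D3(BJ)/def2-SVP in the gas phase that comes to 5.3 kcal/mol. Beside it stands a reaction energy of -117.8 kcal/mol in electronic energy between the separate, relaxed molecules of the two sides at ωB97X-D/6-311+G(d,p)//B3LYP-D3(BJ)/def2-SVP in the gas phase. In electronic energy in the gas phase, the change from B3LYP-D3(BJ)/def2-SVP to ωB97X-D/6-311+G(d,p)//B3LYP-D3(BJ)/def2-SVP raises the barrier, counted from the separated molecules, by 2.9 kcal/mol. The last level has a barrier in electronic energy above the separated molecules at ωB97M-V/def2-TZVP//B3LYP-D3(BJ)/def2-SVP in the gas phase that comes to 4.8 kcal/mol. For the whole step it gives a reaction energy of -117.0 kcal/mol in electronic energy between the separate, relaxed molecules of the two sides at ωB97M-V/def2-TZVP//B3LYP-D3(BJ)/def2-SVP in the gas phase. In electronic energy in the gas phase, the change from B3LYP-D3(BJ)/def2-SVP to ωB97M-V/def2-TZVP//B3LYP-D3(BJ)/def2-SVP raises the barrier, counted from the separated molecules, by 2.4 kcal/mol.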